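`O=[C:8]=[CH2:1].FC[C:5]#[CH:7]`

The forecaster thought of C8 straight away on seeing `O=[C:8]=[CH2:1].FC[C:5]#[CH:7]>>O=[C:8]1[CH2:1][CH:7]=[C:5]1CF`: a carbon that should be strongly electrophilic because of the cumulated carbonyl. The step drawn here, read from left to right, is a [2+2] cycloaddition of a ketene with an alkyne to a cyclobutenone. Partner A is `[CH2:1]=[C:8]=O`, which bears C1 and C8, and partner B is `[CH:7]#[C:5]CF`, which bears C5 and C7. We mark the atoms on the board. The two bonds that form are C1-C7 and C8-C5, and C5 carries the fluoromethyl group. The product is drawn with a four-membered ring that holds a double bond.

Let us follow the forecaster's reasoning from that carbon onward. The forecaster reasoned that C8 would reach the alkyne ahead of C1. It thought that the methylene end would have to wait, since the ketene should twist to bring its two orthogonal pi systems onto the alkyne in a crossed manner. The forecaster expected C8-C5 to be largely formed at the saddle point and C1-C7 to be only partly formed.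

The height of the climb came from two further thoughts. The forecaster reasoned that the fluoromethyl group on C5 would withdraw electrons inductively and make the triple bond less nucleophilic. That should raise the barrier somewhat. The forecaster argued that an alkyne should be more reluctant than an alkene here, because the new ring contains a double bond. The forecaster inferred its value for the barrier from these two considerations. The forecaster concluded that the transition state should count as central, because C8-C5 would be largely formed and C1-C7 would be incomplete with the ring still open.

Now we leave the forecast and turn to the saddle point that the calculation locates. The path has a single stage, and the saddle point has a single imaginary frequency of 388i cm-1. Along that mode, of the stretching of the two forming bonds in the imaginary mode, C8-C5 makes up 64%. We take the two distances one at a time, beginning at the central ketene carbon.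

The optimised structure has a C8-C5 distance of 1.70 Å at the transition state. The forecast of 1.90 Å for C8-C5 is 0.20 Å longer than the calculated value. On the methylene side we write down a C1-C7 distance of 2.51 Å. The forecast of 2.40 Å for C1-C7 is 0.11 Å shorter than the calculated value and counts as a hit. The drawn ring closes with a C8-C5 distance of 1.50 Å at the product end of the path and a C1-C7 distance of 1.53 Å.

Distances alone leave open how much bonding is there, so we add a second measure to the board. By bond order is meant the Wiberg bond order in the IAO basis, by charge the IAO charge, at B3LYP-D3(BJ)/def2-SVP. At the saddle point we find C8-C5 with a bond order of 0.60 at the transition state, next to C1-C7 with a bond order of 0.31. C8-C5 has covered 60% of the way to its product bond order, and C1-C7 has covered 30% of the way to its product bond order. On average the two forming bonds stand at 45% of their change in bond order. The blind forecast that the transition state would be central holds: this is a central transition state.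

Next we look at the two carbons at the open end of the ring. For C1 the calculation has a charge of -0.52 e on C1 at the reactant end of the path and a charge of -0.41 e on C1 at the transition state. For C7 we note a charge of -0.19 e on C7 at the reactant end of the path and a charge of -0.09 e on C7 at the transition state.

We also sketch the frontier orbitals of the two partners. One pairing sets the HOMO of partner A at -6.7 eV at B3LYP-D3(BJ)/def2-SVP against the LUMO of partner B at 0.1 eV at B3LYP-D3(BJ)/def2-SVP. The other pairing has the HOMO of partner B at -7.8 eV at B3LYP-D3(BJ)/def2-SVP and the LUMO of partner A at -1.1 eV at B3LYP-D3(BJ)/def2-SVP. The gap from the HOMO of partner A to the LUMO of partner B at B3LYP-D3(BJ)/def2-SVP, 6.8 eV, and the gap from the HOMO of partner B to the LUMO of partner A at B3LYP-D3(BJ)/def2-SVP, 6.7 eV, are about the same.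

That leaves the energies, and we fix our convention for them now. Energies are given in electronic energy at ωB97M-V/def2-TZVP//B3LYP-D3(BJ)/def2-SVP in the gas phase, unless something else is named, and a barrier is counted from the separated molecules. Between the two ends of the step we have a -39.8 kcal/mol reaction energy in electronic energy between the separate, relaxed molecules of the two sides at ωB97M-V/def2-TZVP//B3LYP-D3(BJ)/def2-SVP in the gas phase. For the climb to the saddle point, the computed result is a barrier of 31.5 kcal/mol in electronic energy above the separated molecules at ωB97M-V/def2-TZVP//B3LYP-D3(BJ)/def2-SVP in the gas phase. The blind forecast of 33.0 kcal/mol for the barrier in electronic energy above the separated molecules at ωB97M-V/def2-TZVP//B3LYP-D3(BJ)/def2-SVP in the gas phase lies 1.5 kcal/mol over the calculated value and counts as a hit.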